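In `C[C:5](C#N)=[N+:9]=[N-:4]` the diazo carbon C5 carries a methyl group and a cyano group, and the chain continues from it through N9 to N4. In `C/[N:2]=[CH:6]/CC(F)F` the imine carbon C6 carries one hydrogen and a methylene group that leads on to a difluoromethyl end, while the imine nitrogen N2 carries a methyl group. The step as a whole is `C[C:5](C#N)=[N+:9]=[N-:4].C/[N:2]=[CH:6]/CC(F)F>>C[C@@:5]1(C#N)[N:9]=[N:4][N:2](C)[C@@H:6]1CC(F)F`. The step drawn here, read from left to right, is a 1,3-dipolar cycloaddition of a diazo compound to an imine. Two bonds form, C5-C6 and N4-N2, and a ring closes through C5, N9, N4, N2 and C6. C5-N9 drops to a single bond, and C6-N2 drops to a single bond. At the saddle point the reacting atoms form a ring of five atoms.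

The saddle point and the minima on both sides were optimised at B3LYP-D3(BJ)/def2-SVP in the gas phase, and every other level named here is a single point on those geometries. How high is the barrier at the geometry's own level, and what does each other level give for this saddle point? What reaction energy belongs to each level?

The setting, unless another is named: electronic energy, B3LYP-D3(BJ)/def2-SVP, the gas phase, with a barrier measured from the separated molecules. For this step the calculation arrives at a 17.4 kcal/mol barrier above the separated molecules, in electronic energy at B3LYP-D3(BJ)/def2-SVP in the gas phase. Two single points change the basis set alone. The first of them yields a 14.9 kcal/mol barrier above the separated molecules, in electronic energy at B3LYP-D3(BJ)/6-31G(d)//B3LYP-D3(BJ)/def2-SVP in the gas phase. The second yields a 21.4 kcal/mol barrier above the separated molecules, in electronic energy at B3LYP-D3(BJ)/def2-TZVP//B3LYP-D3(BJ)/def2-SVP in the gas phase. Two further single points bring in other functionals. One of them assigns the step a 20.3 kcal/mol barrier above the separated molecules, in electronic energy at ωB97X-D/def2-SVP//B3LYP-D3(BJ)/def2-SVP in the gas phase. The other assigns it a 23.0 kcal/mol barrier above the separated molecules, in electronic energy at M06-2X/def2-TZVP//B3LYP-D3(BJ)/def2-SVP in the gas phase.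

Now the reaction energies, level by level in the same sequence. The geometry's own level gives a reaction energy that comes to -24.1 kcal/mol between the separate, relaxed molecules of the two sides, in electronic energy at B3LYP-D3(BJ)/def2-SVP in the gas phase. The first basis-set single point gives a reaction energy that comes to -25.9 kcal/mol between the separate, relaxed molecules of the two sides, in electronic energy at B3LYP-D3(BJ)/6-31G(d)//B3LYP-D3(BJ)/def2-SVP in the gas phase. From the second comes a reaction energy that comes to -17.1 kcal/mol between the separate, relaxed molecules of the two sides, in electronic energy at B3LYP-D3(BJ)/def2-TZVP//B3LYP-D3(BJ)/def2-SVP in the gas phase. The next single point yields a reaction energy that comes to -31.0 kcal/mol between the separate, relaxed molecules of the two sides, in electronic energy at ωB97X-D/def2-SVP//B3LYP-D3(BJ)/def2-SVP in the gas phase. The remaining one yields a reaction energy that comes to -22.9 kcal/mol between the separate, relaxed molecules of the two sides, in electronic energy at M06-2X/def2-TZVP//B3LYP-D3(BJ)/def2-SVP in the gas phase.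

What separates each barrier from the value at the geometry's own level? Within the basis-set series, going from B3LYP-D3(BJ)/def2-SVP to B3LYP-D3(BJ)/6-31G(d)//B3LYP-D3(BJ)/def2-SVP, in electronic energy in the gas phase, lowers the barrier, counted from the separated molecules, by 2.5 kcal/mol. For the second basis set, going from B3LYP-D3(BJ)/def2-SVP to B3LYP-D3(BJ)/def2-TZVP//B3LYP-D3(BJ)/def2-SVP, in electronic energy in the gas phase, raises the barrier, counted from the separated molecules, by 4.0 kcal/mol. Among the other functionals, going from B3LYP-D3(BJ)/def2-SVP to ωB97X-D/def2-SVP//B3LYP-D3(BJ)/def2-SVP, in electronic energy in the gas phase, raises the barrier, counted from the separated molecules, by 2.9 kcal/mol. Finally, going from B3LYP-D3(BJ)/def2-SVP to M06-2X/def2-TZVP//B3LYP-D3(BJ)/def2-SVP, in electronic energy in the gas phase, raises the barrier, counted from the separated molecules, by 5.6 kcal/mol.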